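I write the step down as drawn: `C/C=C/C=C/C(=O)O[C@@H]1C=C2COC(=O)[C@]2([OH:4])CC1.CC(C)[C:2](=O)[n+:3]1ccc(N2CCCC2)cc1.CC(C)C(=O)[O-:9]>>C/C=C/C=C/C(=O)O[C@@H]1C=C2COC(=O)[C@]2([O:4][C:2](=O)C(C)C)CC1.CC(C)C(=O)[OH:9].c1c[n:3]ccc1N1CCCC1`. Now I read the groups around the reacting atoms. O4 is the hydroxyl oxygen of the substrate. It sits on a ring carbon that carries no hydrogen. That ring carbon also bears the lactone carbonyl carbon and stands next to an alkene carbon. The substrate has a six-membered carbocycle fused to a five-membered lactone. C2 is the acyl carbon. It carries the carbonyl oxygen and an isopropyl group, and it is bonded to N3. N3 is the ring nitrogen of the pyridinium and bears the formal positive charge. The pyrrolidine ring stands para to N3. O9 is an oxygen of the isobutyrate, which bears the formal negative charge.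

I fix the bookkeeping. O4-C2 and H4-O9 form. C2-N3 and O4-H4 break. What happens here is an acyl transfer from an acyl pyridinium ion to an alcohol, with a carboxylate taking the proton.

Three questions stand open. How long is each of these bonds at the saddle point? Which has changed further, the bond to the proton or the bond to the nitrogen? What is the barrier?

I take the proton. Its bond to the alcohol oxygen comes with O4-H4 at 1.01 Å at the path's reactant end and an O4-H4 distance of 1.54 Å in the transition structure. On the receiving side, the optimised structures have H4-O9 measuring 1.02 Å at the transition state and an H4-O9 distance of 0.99 Å in the path's last minimum. That settles the proton. Now the acyl carbon. Its bond to the pyridine nitrogen comes with C2-N3 measuring 1.47 Å at the path's reactant end and a C2-N3 distance of 1.54 Å at the saddle point. For the new carbon-oxygen bond I read an O4-C2 distance of 1.96 Å at the saddle and an O4-C2 distance of 1.35 Å at the path's product end.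

Lengths alone leave my second question open, and I turn to bond orders. Bond orders are Wiberg values, by GFN2-xTB. For the bonds to H4 I note a bond order of 0.13 for O4-H4 at the transition state and a bond order of 0.71 for H4-O9. For the bonds to C2 I note a bond order of 0.80 for C2-N3 and a bond order of 0.31 for O4-C2.

Next comes the energy. Gas-phase electronic energy is meant, counted from the minimum at the start of the path; at the start of the path the molecules form one complex. Both geometries and energies are those of a neural network potential, OrbMol v2. The potential stands in for ωB97M-V with def2-TZVPD. A small network taught on like steps at the potential's target DFT level corrected each electronic energy. This step needs a 15.6 kcal/mol barrier. Where does the step come out? I write down an energy of reaction of -6.9 kcal/mol between the two end minima, where the products lie together as one complex. The start is one located arrangement of the partners, in one conformer, which need not be the lowest. The electronic energies contain no zero-point energy, while a hydrogen moves in this step. A hydrogen bond that is not drawn joins the former H4 to a carbonyl oxygen (one bond from C2) at the end. The path ends with the pyridine off the carbon, and a shallow adduct in between cannot be ruled out at the reference level.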